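In `CS(=O)(=O)[N:5]=[N+:7]=[N-:9].Cc1ccc(C[C:2]#[CH:6])cc1>>Cc1ccc(C[c:2]2[n:5](S(C)(=O)=O)[n:7][n:9][cH:6]2)cc1`, the groups at the reacting atoms can be read off directly: a methanesulfonyl group sits on N5, the azide nitrogen bonded to sulfur; a methylene group sits on C2, the internal carbon of the alkyne; and the terminal carbon C6 bears one hydrogen. The step drawn here, read from left to right, is a 1,3-dipolar cycloaddition of an azide to an alkyne. The azide is methanesulfonyl azide, `CS(=O)(=O)[N:5]=[N+:7]=[N-:9]`, whose sulfur carries two doubly bonded oxygens and a methyl group besides N5. Its three nitrogens form an unbranched chain, N5, N7 and N9, with a formal positive charge on the central N7 and a formal negative charge on the terminal N9. The other partner is `[CH:6]#[C:2]Cc1ccc(C)cc1`, a terminal alkyne whose methylene group links C2 to a benzene ring, with a methyl group para to that link. Two bonds form between the partners. N5-C2 joins the sulfonyl-bearing nitrogen to the substituted alkyne carbon, and N9-C6 joins the terminal nitrogen to the hydrogen-bearing carbon. The triple bond C2-C6 becomes a ring bond. The product, `Cc1ccc(C[c:2]2[cH:6][n:9][n:7][n:5]2S(C)(=O)=O)cc1`, holds a new five-membered triazole ring, in which the methanesulfonyl group on N5 and the methylene group on C2 stand on neighbouring ring atoms, while C6 keeps its hydrogen beside N9. Counted from the complex of the two partners: electronic energies, gas phase, geometries from B3LYP-D3(BJ)/def2-SVP throughout. At B3LYP-D3(BJ)/def2-SVP this step's barrier is 18.9 kcal/mol, at B3LYP-D3(BJ)/def2-TZVP 20.8 kcal/mol: a move by +1.9 kcal/mol. Its class, 34 steps computed alike, has a median of +2.0 kcal/mol for that change, with eight of ten from +1.6 kcal/mol to +2.3 kcal/mol: this step lies inside that span. For a next step computed alike expect the barrier at B3LYP-D3(BJ)/def2-TZVP within 0.4 kcal/mol of its barrier at B3LYP-D3(BJ)/def2-SVP plus the class's median: it held in eight of ten or more of these steps. This step's own two misses: 1.9 kcal/mol with nothing added, 0.1 kcal/mol with the median added (20.9 kcal/mol against 20.8 kcal/mol); the second is within the allowance. This step does not belong to the 34 steps counted.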